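Take the step `Fc1c(F)c(F)c([N:3]=[N+:5]=[N-:9])c(F)c1F.CC(=O)[C:4](C)=[CH2:1]>>CC(=O)[C@:4]1(C)[N:9]=[N:5][N:3](c2c(F)c(F)c(F)c(F)c2F)[CH2:1]1` and count its bonds: N3-C1 forms, and N9-C4 forms. What has to give way in return? C1-C4 drops to a single bond, and N3-N5 drops to a single bond, while no two atoms part company in the drawing.

Now look at what sits on these atoms. C1 is a methylene end, C4 carries a methyl group and an acetyl group, and N3 carries the ring with five fluorines. N9 is the free end of the nitrogen chain, and N5 is its middle atom. Walk along the new bonds in the product and you pass through a ring of five atoms: N3, N5, N9, C4 and C1.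

As drawn, from left to right, this step is a 1,3-dipolar cycloaddition of an azide to an alkene.

Where was the geometry found? The saddle point and the minima on both sides were optimised at B3LYP-D3(BJ)/def2-SVP, and every other level you meet today is a single point on those geometries. At that saddle point the reacting atoms form a ring of five atoms, and the shape is s-cis: the non-reacting carbonyl group on C4 has its oxygen on the same side of its bond to C4 as the double bond C1-C4.

So you have two open questions. How high is the barrier? And how far does the number differ from level to level?

The level is B3LYP-D3(BJ)/def2-SVP in the gas phase, the energies are given in electronic energy and a barrier is counted from the separated molecules, unless something else is named. On that convention, the step has a barrier of 10.1 kcal/mol above the separated molecules, in electronic energy at B3LYP-D3(BJ)/def2-SVP in the gas phase. For the step as a whole, you get a -26.2 kcal/mol reaction energy between the separate, relaxed molecules of the two sides, in electronic energy at B3LYP-D3(BJ)/def2-SVP in the gas phase.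

Now keep the geometries and take another level. What does M06-2X/6-31G(d) say? You find a barrier of 14.3 kcal/mol above the separated molecules, in electronic energy at M06-2X/6-31G(d)//B3LYP-D3(BJ)/def2-SVP in the gas phase. Beside it stands a -32.4 kcal/mol reaction energy between the separate, relaxed molecules of the two sides, in electronic energy at M06-2X/6-31G(d)//B3LYP-D3(BJ)/def2-SVP in the gas phase. In electronic energy in the gas phase, the change from B3LYP-D3(BJ)/def2-SVP to M06-2X/6-31G(d)//B3LYP-D3(BJ)/def2-SVP raises the barrier, counted from the separated molecules, by 4.2 kcal/mol.

And with the next basis set, M06-2X/def2-TZVP? Here the saddle point carries a barrier of 19.4 kcal/mol above the separated molecules, in electronic energy at M06-2X/def2-TZVP//B3LYP-D3(BJ)/def2-SVP in the gas phase. The two sides of the step are separated by a -24.9 kcal/mol reaction energy between the separate, relaxed molecules of the two sides, in electronic energy at M06-2X/def2-TZVP//B3LYP-D3(BJ)/def2-SVP in the gas phase. In electronic energy in the gas phase, the change from B3LYP-D3(BJ)/def2-SVP to M06-2X/def2-TZVP//B3LYP-D3(BJ)/def2-SVP raises the barrier, counted from the separated molecules, by 9.3 kcal/mol.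

Stay with that basis set and turn to PBE0-D3(BJ)/def2-TZVP. What comes out? The calculation gives a barrier of 13.7 kcal/mol above the separated molecules, in electronic energy at PBE0-D3(BJ)/def2-TZVP//B3LYP-D3(BJ)/def2-SVP in the gas phase. The step as a whole shows a -28.4 kcal/mol reaction energy between the separate, relaxed molecules of the two sides, in electronic energy at PBE0-D3(BJ)/def2-TZVP//B3LYP-D3(BJ)/def2-SVP in the gas phase. In electronic energy in the gas phase, the change from B3LYP-D3(BJ)/def2-SVP to PBE0-D3(BJ)/def2-TZVP//B3LYP-D3(BJ)/def2-SVP raises the barrier, counted from the separated molecules, by 3.6 kcal/mol.

One level remains, ωB97M-V/def2-TZVP. Its single point on the saddle point yields a barrier of 16.3 kcal/mol above the separated molecules, in electronic energy at ωB97M-V/def2-TZVP//B3LYP-D3(BJ)/def2-SVP in the gas phase. For the whole step you have a -29.2 kcal/mol reaction energy between the separate, relaxed molecules of the two sides, in electronic energy at ωB97M-V/def2-TZVP//B3LYP-D3(BJ)/def2-SVP in the gas phase. In electronic energy in the gas phase, the change from B3LYP-D3(BJ)/def2-SVP to ωB97M-V/def2-TZVP//B3LYP-D3(BJ)/def2-SVP raises the barrier, counted from the separated molecules, by 6.2 kcal/mol.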